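On seeing `CC(=O)[N-:5][N+:7](C)=[CH2:8].C[C:1](C=O)=[CH2:9]>>CC(=O)[N:5]1[N:7](C)[CH2:8][CH2:9][C@@:1]1(C)C=O`, the forecaster thought of a good electronic match between the two molecules.

As drawn, from left to right, this step is a 1,3-dipolar cycloaddition of an azomethine imine to an alkene.

Partner A is `[CH2:8]=[N+:7](C)[N-:5]C(C)=O`, which bears N5, N7 and C8, and partner B is `[CH2:9]=[C:1](C)C=O`, which bears C1 and C9.

Read off the drawing, C8 and C9 are both methylene carbons, and C1 carries a methyl group and the aldehyde group. C8-C9 and N5-C1 are the new bonds. C8-N7 and C9-C1 are drawn double in the reactants, and each drops to a single bond in the product. The drawn product has a five-membered ring.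

The forecaster reasoned that the aldehyde would polarise partner B, so that C9 would be the electrophilic end receiving C8. It pictured N5 as the nucleophilic end that would close onto C1. The forecaster expected C8-C9 to be the bond further along at the transition state, since it would join two unsubstituted methylene carbons. N5-C1 was expected to trail, because C1 would be turning into a quaternary centre. The barrier should reflect an acylated, stabilised dipole meeting a disubstituted alkene, and it should be raised somewhat by that quaternary centre. The forecaster concluded that both bonds would still be long at the transition state, and that the reactants would have pyramidalised only a little. It judged that the transition state would be early, and that the ring formation would be strongly exothermic.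

Now the calculated path. The path has a single stage. The saddle point on it has a single imaginary frequency of 355i cm-1. Its shape is exo, and the carbonyl group on C1 is s-trans.

Take the bond between the two methylene ends. The optimised structure has a C8-C9 distance of 2.07 Å at the transition state. The forecast of 2.18 Å for C8-C9 came out 0.11 Å too long, which counts as a hit.

Now the bond from nitrogen to the carbon bearing the aldehyde. The same structure shows an N5-C1 distance of 2.48 Å. The forecast of 2.55 Å for N5-C1 came out 0.07 Å too long, which counts as a hit.

In the finished ring the calculation arrives at a C8-C9 distance of 1.54 Å at the product end of the path and an N5-C1 distance of 1.48 Å. The motion across the saddle point divides like this: C8-C9 makes up 90% of the stretching of the two forming bonds in the imaginary mode, and N5-C1 makes up 10% of the stretching of the two forming bonds in the imaginary mode.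

How far have the bonds come? Charges are IAO charges and bond orders are Wiberg bond orders in the IAO basis, at B3LYP-D3(BJ)/def2-SVP. The saddle point carries a bond order of 0.45 for C8-C9 at the transition state and a bond order of 0.20 for N5-C1. The drawn double bonds stand at a bond order of 1.34 for C8-N7 and a bond order of 1.45 for C9-C1. C8-C9 has made 44% of its change in bond order, and N5-C1 has made 20% of its change in bond order. On average the two forming bonds stand at 32% of their change in bond order. The blind forecast that the transition state would be early holds: the transition state is early. Along the path N5-C1 lags behind C8-C9.

Charge also moves between the molecules on the way up: partner A has given up 0.07 e of charge at the transition state, and partner B has taken up 0.07 e of charge at the transition state.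

On to the energies: what follows is electronic energy at ωB97M-V/def2-TZVP on geometries from B3LYP-D3(BJ)/def2-SVP in the gas phase, with each barrier counted from the separated molecules, wherever nothing else is named. Among the frontier orbitals, partner A brings the HOMO of partner A at -6.0 eV at B3LYP-D3(BJ)/def2-SVP, and partner B brings the LUMO of partner B at -1.8 eV at B3LYP-D3(BJ)/def2-SVP. The gap from the HOMO of partner B to the LUMO of partner A at B3LYP-D3(BJ)/def2-SVP, 5.4 eV, is larger than the gap from the HOMO of partner A to the LUMO of partner B at B3LYP-D3(BJ)/def2-SVP, 4.2 eV.

Each partner has to change shape to reach the saddle point. Partner A needs 14.7 kcal/mol of electronic energy to distort partner A into its transition-state shape at B3LYP-D3(BJ)/def2-SVP in the gas phase. Partner B needs 8.2 kcal/mol of electronic energy to distort partner B into its transition-state shape at B3LYP-D3(BJ)/def2-SVP in the gas phase. The meeting of the two brings an electronic interaction energy of -19.9 kcal/mol between the two distorted partners at the transition state at B3LYP-D3(BJ)/def2-SVP in the gas phase. The 14.7 kcal/mol of electronic energy to distort partner A, the 8.2 kcal/mol of electronic energy to distort partner B and the electronic interaction energy of -19.9 kcal/mol between them add up to the barrier of 3.0 kcal/mol in electronic energy above the separated molecules at B3LYP-D3(BJ)/def2-SVP in the gas phase.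

The whole step comes with a -45.0 kcal/mol reaction energy at ωB97M-V/def2-TZVP//B3LYP-D3(BJ)/def2-SVP in the gas phase, in electronic energy, between the separate, relaxed molecules of the two sides. For the climb itself, the same geometries give a 10.9 kcal/mol barrier at ωB97M-V/def2-TZVP//B3LYP-D3(BJ)/def2-SVP in the gas phase, in electronic energy, above the separated molecules. The blind forecast of 14.0 kcal/mol for the barrier in electronic energy above the separated molecules at ωB97M-V/def2-TZVP//B3LYP-D3(BJ)/def2-SVP in the gas phase came out 3.1 kcal/mol too high.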